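What happens, bond by bond, when these two molecules meet: `c1ccc([C:7]#[N+:3][S-:5])cc1.CC(=O)[C:6](C)=[CH2:1]>>CC(=O)[C@:6]1(C)[C:7](c2ccccc2)=[N:3][S:5][CH2:1]1`?

Start with the bonds that have to be made. C7-C6 forms, joining the carbon that bears the phenyl ring to the inner alkene carbon, and S5-C1 forms, joining the sulfur to the methylene end. As drawn, no bond breaks outright. C7-N3 is drawn triple on the left and double on the right, and C6-C1 drops to a single bond. The product holds a five-membered ring.

As drawn, from left to right, this step is a 1,3-dipolar cycloaddition of a nitrile sulfide to an alkene.

Partner A is `[S-:5][N+:3]#[C:7]c1ccccc1`, which bears N3, S5 and C7, and partner B is `[CH2:1]=[C:6](C)C(C)=O`, which bears C1 and C6.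

Now look at what sits on the reacting atoms. C7 carries the phenyl ring, C6 carries a methyl group and the carbonyl group, and C1 is a methylene end. That leaves several questions open. Does the path run straight through, or does it stop somewhere on the way? How far have the new bonds come at the transition state? Which partner gives electrons to the other? How high is the climb, and where does the step end?

Take the path itself: the path has a single stage. Its transition state has the s-trans shape: the carbonyl group on C6 has its oxygen on the side of its bond to C6 away from the double bond C6-C1. The saddle point shows lengths of 2.33 Å for C7-C6 and 2.47 Å for S5-C1 at the transition state. For comparison, the finished ring has a C7-C6 distance of 1.54 Å at the product end of the path and an S5-C1 distance of 1.85 Å.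

A measure helps here: by bond order is meant the Wiberg bond order in the IAO basis, by charge the IAO charge, at B3LYP-D3(BJ)/def2-SVP. C7-C6 stands at 26% of its change in bond order at the transition state, and S5-C1 stands at 41% of its change in bond order. The two multiple bonds stand at a bond order of 2.15 for C7-N3 and a bond order of 1.48 for C6-C1. The two forming bonds have made 33% of their change in bond order on average, and the transition state is early.

Which partner gives electrons, then? Partner A has given up 0.12 e of charge at the transition state, and partner B has taken up 0.12 e of charge at the transition state. Watch the sulfur atom: the path starts with a charge of -0.11 e on S5 at the reactant end of the path and arrives at a charge of 0.09 e on S5 at the transition state. The frontier orbitals speak to the same question: the gap from the HOMO of partner A to the LUMO of partner B at B3LYP-D3(BJ)/def2-SVP, 4.1 eV, is smaller than the gap from the HOMO of partner B to the LUMO of partner A at B3LYP-D3(BJ)/def2-SVP, 4.9 eV.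

Now the energies. Here the level is ωB97M-V/def2-TZVP//B3LYP-D3(BJ)/def2-SVP in the gas phase, energies are told in electronic energy and a barrier is measured from the separated molecules, save where something else is named. For the climb, the calculation arrives at a 5.6 kcal/mol barrier in electronic energy above the separated molecules at ωB97M-V/def2-TZVP//B3LYP-D3(BJ)/def2-SVP in the gas phase. What does it cost to bend each partner into shape, and what comes back from their contact? The 17.9 kcal/mol of electronic energy to distort partner A, the 8.3 kcal/mol of electronic energy to distort partner B and the electronic interaction energy of -24.2 kcal/mol between them add up to the barrier of 2.0 kcal/mol in electronic energy above the separated molecules at B3LYP-D3(BJ)/def2-SVP in the gas phase.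

Where does the step end? It closes with a reaction energy that comes to -48.1 kcal/mol in electronic energy between the separate, relaxed molecules of the two sides at ωB97M-V/def2-TZVP//B3LYP-D3(BJ)/def2-SVP in the gas phase.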